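What sits at the reacting atoms can be read off the reaction as drawn: `c1coc(-[c:7]2[n:3][n:10][cH:8][n:4][n:11]2)n1.[CH:5]#[CH:1]>>c1coc([C@@:7]23[N:3]=[N:10][C@@H:8]([N:4]=[N:11]2)[CH:5]=[CH:1]3)n1`.

The step drawn here, read from left to right, is a Diels-Alder reaction of an azine with an alkyne.

Which groups stand on the two reacting carbons of the azine? The azine is a six-membered ring of four nitrogens and two carbons, with N3 bonded to N10 and N4 bonded to N11. C7 carries an oxazole ring, joined through the oxazole carbon that lies between its oxygen and its nitrogen. C8, across the ring from C7, carries a hydrogen.

What does the alkyne bring? It is acetylene: C5 and C1 are joined by a triple bond, and each carries one hydrogen.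

Which bonds change? C8-C5 forms and C7-C1 forms, two new carbon-carbon bonds. C5-C1 drops to a double bond. N3-N10 rises to a double bond, and N4-N11 rises to a double bond. C7-N3, N11-C7, C8-N10 and C8-N4 each drop to a single bond.

What is new in the product? It is a bicyclic cage. C7 and C8 are its bridgeheads, linked by three two-atom bridges. C7 bears the oxazole ring and C1, and C8 bears its hydrogen and C5.

On geometries from B3LYP-D3(BJ)/def2-SVP throughout: electronic energies in the gas phase, with barriers from the separated molecules.

Between B3LYP-D3(BJ)/def2-SVP and B3LYP-D3(BJ)/def2-TZVP this step's barrier moves by +2.7 kcal/mol: from 12.8 kcal/mol to 15.5 kcal/mol.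

Of its class 182 steps are computed alike: for them that move has a median of +3.0 kcal/mol, and eight of ten lie between +2.5 kcal/mol and +4.0 kcal/mol: this step lies inside that span.

The barrier at B3LYP-D3(BJ)/def2-TZVP of a next step computed alike is estimated by its barrier at B3LYP-D3(BJ)/def2-SVP with the class's median added, give or take 1.0 kcal/mol: in eight of ten cases or more a counted step stayed within the allowance.

Before anything is added, this step's two barriers stand 2.7 kcal/mol apart; the sum with the median is 15.8 kcal/mol, 0.3 kcal/mol the distance left: within the allowance.

This step is one of the 182 steps counted.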